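Which of the two new ring bonds has come further at the transition state of `FC(F)(F)[C:2]#[N+:4][S-:5].CN(Cc1ccccc1)[C:8]#[N:7]>>CN(Cc1ccccc1)[c:8]1[s:5][n:4][c:2](C(F)(F)F)[n:7]1`, and how high is the barrier to it?

As drawn, from left to right, this step is a 1,3-dipolar cycloaddition of a nitrile sulfide to a cyano group. Partner A is `FC(F)(F)[C:2]#[N+:4][S-:5]`, which bears C2, N4 and S5, and partner B is `CN([C:8]#[N:7])Cc1ccccc1`, which bears N7 and C8.

The answer starts from the drawing. In partner A, C2 carries the trifluoromethyl group and is triple-bonded to N4; N4 bears a formal positive charge and is bonded to S5, which bears a formal negative charge. In partner B, C8 is triple-bonded to N7 and carries a nitrogen with a methyl group and a benzyl group. C2 and S5 are the two ends of the chain C2, N4, S5 in partner A, and they meet N7 and C8, the two ends of the cyano group of partner B. Two bonds form, C2-N7 and S5-C8. Nothing breaks as drawn. The product holds a five-membered ring, and the trifluoromethyl group and the nitrogen with its methyl and benzyl groups stay outside it as substituents.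

That leaves four questions. Do the two new bonds grow in step? What becomes of the triple bonds C2-N4 and N7-C8 at the saddle point? Which partner gives electrons? What does it cost to bend each partner into shape?

The optimised structure has C2-N7 at 1.90 Å and S5-C8 at 3.28 Å at the transition state. The ring of the finished molecule has C2-N7 at 1.36 Å at the product end of the path and S5-C8 at 1.77 Å.

The charges are IAO charges and the bond orders are of Wiberg's kind, in the IAO basis, at B3LYP-D3(BJ)/def2-SVP. The calculation finds a bond order of 0.39 for C2-N7 at the transition state and a bond order of 0.10 for S5-C8. The drawn triple bonds come with a bond order of 2.15 for C2-N4 and a bond order of 2.47 for N7-C8. C2-N7 has made 30% of its change in bond order, and S5-C8 has made 9% of its change in bond order. Along the path S5-C8 lags behind C2-N7. The path has a single stage, and the transition state is early.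

As for the electrons, partner B has given up 0.21 e of charge at the transition state, and the gap from the HOMO of partner B to the LUMO of partner A at B3LYP-D3(BJ)/def2-SVP, 4.9 eV, is smaller than the gap from the HOMO of partner A to the LUMO of partner B at B3LYP-D3(BJ)/def2-SVP, 6.2 eV.

Unless something else is named, an energy here is a free energy (harmonic, 1 M) at ωB97M-V/def2-TZVP on geometries from B3LYP-D3(BJ)/def2-SVP in the gas phase and a barrier is counted from the separated molecules. On the cost of bending, the electronic distortion energy of partner B at B3LYP-D3(BJ)/def2-SVP in the gas phase, 1.5 kcal/mol, is smaller than that of partner A, 12.0 kcal/mol. Against that cost stands an electronic interaction energy of -15.9 kcal/mol between the two distorted partners at the transition state at B3LYP-D3(BJ)/def2-SVP in the gas phase.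

The climb itself comes out as a barrier that comes to 12.8 kcal/mol above the separated molecules, in free energy (harmonic, 1 M) at ωB97M-V/def2-TZVP//B3LYP-D3(BJ)/def2-SVP in the gas phase. The step ends with a -60.1 kcal/mol reaction energy between the separate, relaxed molecules of the two sides, in free energy (harmonic, 1 M) at ωB97M-V/def2-TZVP//B3LYP-D3(BJ)/def2-SVP in the gas phase.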